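Which bonds change in the step `Br[C:6]1=[CH:3][C@H:4]([SiH3:7])[CH:8]=[CH:2]1>>Br[C:6]1=[CH:2][C@@H:8]([SiH3:7])[CH:4]=[CH:3]1`, and how high is its barrier? In the reactant `Br[C:6]1=[CH:3][C@H:4]([SiH3:7])[CH:8]=[CH:2]1`, the silyl group stands on C4, the one saturated carbon of the ring, and C4 also bears one hydrogen. The ring neighbours of C4 are C3 and C8, and each of these bears one hydrogen. Bromine stands on C6, which is two ring bonds away from C8 by way of C2, and C2 bears one hydrogen. As drawn, from left to right, this step is a [1,5]-sigmatropic shift of a silyl group around a cyclopentadiene ring.

The ring of the reactant has five carbons, in the order C6, C3, C4, C8, C2, and it closes through the bond from C2 to C6. Its two double bonds are C6-C3 and C8-C2, and C2-C6 is the single bond between them. The silicon atom Si7 is bonded to C4 and to no other ring carbon. In this step Si7-C4 breaks and Si7-C8 forms, and the silyl group passes from C4 to its ring neighbour C8. C8-C2 drops to a single bond, and C6-C3 drops to a single bond. C4-C3 rises to a double bond, and C2-C6 rises to a double bond. In the product `Br[C:6]1=[CH:2][C@@H:8]([SiH3:7])[CH:4]=[CH:3]1`, C8 is the saturated ring carbon and bears the silyl group and one hydrogen, C4 bears one hydrogen and is now doubly bonded to C3, and C6, still bearing bromine, now has its double bond to C2.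

The geometries come from B3LYP-D3(BJ)/def2-SVP; the barriers, electronic energies in the gas phase, count from the reactant at its lowest located minimum. The barrier of this step: 14.8 kcal/mol at B3LYP/def2-SVP; 14.4 kcal/mol at B3LYP-D3(BJ)/def2-SVP; the move, -0.4 kcal/mol. Its class, 212 steps computed alike, has a median of -0.4 kcal/mol for that change, with eight of ten from -1.1 kcal/mol to +0.4 kcal/mol: this step lies inside that span. A small median move, -0.4 kcal/mol: on a next step of this class computed alike allow for 0.8 kcal/mol around the barrier at B3LYP/def2-SVP with the median added: so near the sum came to the barrier at B3LYP-D3(BJ)/def2-SVP in eight of ten or more of these steps. On this step itself 14.8 kcal/mol with the median added gives 14.4 kcal/mol, 0.0 kcal/mol from the 14.4 kcal/mol at B3LYP-D3(BJ)/def2-SVP: within that allowance.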